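`CC(C)Cc1cc[n:8][c:4]([N:7]=[N+:9]=[N-:6])c1`

The bond to be made is N8-N6, between the pyridine nitrogen N8 and the terminal azide nitrogen N6, and no bond breaks: every connection of the starting structure remains in the product. The whole change takes place within one molecule, `CC(C)Cc1cc[n:8][c:4]([N:7]=[N+:9]=[N-:6])c1>>CC(C)Cc1cc[n:8]2[c:4](c1)[n:7][n:9][n:6]2`.

The reactant, `CC(C)Cc1ccnc(N=[N+]=[N-])c1`, is a pyridine with two substituents. Its six-membered ring holds five carbons and one nitrogen. In the labelled form, `CC(C)Cc1cc[n:8][c:4]([N:7]=[N+:9]=[N-:6])c1`, the azide group stands on C4, the ring carbon bonded to N8. C4 carries no hydrogen. The azide is drawn as a run of three nitrogens: N7 is bonded to C4, N9 stands in the middle with a formal positive charge, and N6 stands at the end with a formal negative charge. The second substituent is an isobutyl group, joined through its methylene carbon to the ring carbon opposite N8. One ring carbon bearing hydrogen separates that position from C4, and two ring carbons bearing hydrogen separate it from N8 on the other path round the ring.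

As N6 bonds to N8, C4-N7 gains double-bond character. The atoms C4, N7, N9, N6 and N8 then make up a closed ring. The product, `CC(C)Cc1cc[n:8]2[n:6][n:9][n:7][c:4]2c1`, is a fused bicycle: a five-membered tetrazole ring of four nitrogens and one carbon shares an edge with the six-membered ring. C4 and N8 are the two shared atoms, and N8 now has three ring bonds. The drawing of the product carries no formal charges. The isobutyl group remains on the carbon opposite N8, with one ring carbon bearing hydrogen between it and C4.

57 reactions that we have computed ourselves make up a card of this reaction's class: each, as drawn, an azide-tetrazole ring closure, each with a path that joins its two ends; all of them start from a 2-azidopyridine with a group at position 4. The level is ωB97M-V/def2-TZVP//B3LYP-D3(BJ)/def2-SVP in the gas phase, the energies are electronic, and a barrier counts from the minimum at the reactant end of the path. Eight of ten barriers of the card lie between 19.7 kcal/mol and 20.4 kcal/mol; the median is 20.1 kcal/mol. The card's test on itself: each member is left out in turn and given the median of the others; the mean absolute error is 0.2 kcal/mol, and 100% of the estimates lie within two kcal/mol. For this reaction the estimate, the median of the other members, is 20.1 kcal/mol. Calculated, the barrier is 19.8 kcal/mol. That lies at the lower edge of the span of the card's middle eight tenths. At 0.3 kcal/mol too high, the estimate's miss is about as large as the card's mean error of 0.2 kcal/mol. At the saddle point, N8-N6: between 1.97 Å and 1.99 Å in eight of ten of the card's reactions, 1.98 Å by the card's estimate, 1.99 Å in the calculation. As judged by how far its bonds have changed, the saddle point is early.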